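The step `c1c(C2CC2)[cH:1][cH:6][cH:7][c:8]1[O:10][CH2:11][CH:3]=[CH2:2]>>C1=C(C2CC2)[CH:1]=[CH:6][C@H:7]([CH2:2][CH:3]=[CH2:11])[C:8]1=[O:10]` has one bond to make, C7-C2, and one to break, O10-C11. The step drawn here, read from left to right, is a Claisen-type [3,3]-sigmatropic rearrangement of an allyl vinyl or allyl aryl ether, sulfide or amine. The reactant is an allyl aryl ether with a cyclopropyl group on its benzene ring. The ring carbon C8 bears the ether oxygen O10, and O10 is bonded to the methylene carbon C11 of an allyl chain. The remaining carbons of that chain are the methine C3 and the terminal methylene C2, joined by the chain's double bond. The ring neighbours of C8 are C7, which bears a hydrogen, and an unlabelled carbon, which also bears a hydrogen. From C7 the ring runs on through C6 and C1, each with its hydrogen, to the unlabelled carbon that bears the cyclopropyl group. That carbon is bonded to C1 and stands para to C7 and meta to C8. The allyl chain bears no substituent at C11, C3 or C2. The new bond C7-C2 joins the terminal methylene of the chain to the ring carbon next to the one bearing oxygen, and O10-C11 breaks. C8-O10 rises to a double bond, the carbonyl group of the product. C11-C3 rises to a double bond, and C3-C2 drops to a single bond. In the ring, C7-C8 drops to a single bond, C7-C6 drops to a single bond, and C6-C1 rises to a double bond. The product is a cyclohexadienone, and its carbon ring is six-membered as in the reactant. In this product C7 is a stereocentre bearing a hydrogen and the allyl chain, now attached through C2, and C11 is the terminal methylene of the chain. The cyclopropyl group stays on its ring carbon, which is drawn with a double bond to the unlabelled carbon next to C8 and a single bond to C1. At the saddle point C7, C8, O10, C11, C3 and C2 form a ring of six atoms in the shape of a boat, and C7-C6 and C6-C1 lie outside that ring. Energies are electronic, at B3LYP-D3(BJ)/def2-SVP in the gas phase, counted from the minimum at the reactant end of the path; how far a bond has come means the share made of its change in Wiberg bond order between the path's two ends. The barrier comes to 37.3 kcal/mol, the reaction energy to +10.3 kcal/mol. The saddle point has C7-C2 at 2.27 Å (bond order 0.34) and O10-C11 at 2.19 Å (bond order 0.26). There the two forming and breaking bonds have come 54% of their way on the mean; in its class, 2,117 steps computed alike, the median is 44% and eight of ten lie between 37% and 54%: this step lies at the upper edge of that span, within a point of its end. Halved at the median of their reaction energies, -16.3 kcal/mol, these steps show a median of 41% at the saddle points of the more downhill half and of 46% in the other half: in this class the bonds have come less far at the saddle points of the more downhill steps; this step is of the less downhill half. Its class beside two others computed alike, in the order of their median reaction energies; each gives that median and the median of how far the bonds have come at the saddle points: an epoxidation of an alkene by a peracid (the Prilezhaev reaction), 120 steps: -52.6 kcal/mol, 28%; this step's class, 2,117 steps: -16.3 kcal/mol, 44%; a [2+2] cycloreversion of a cyclobutanone to a ketene and an alkene, 32 steps: +22.7 kcal/mol, 52%. In this step's class the bonds have come within 10 points of the class's median in eight of ten or more of the steps: so much to allow for on a next step of the class; less far the more downhill that next step is.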